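`CCOC(=O)[C@H:4]([CH:1]=[CH2:6])[O:3][C:8]#[N:9]`

The bonds at stake are N9-C6 and O3-C4, in this reaction: `CCOC(=O)[C@H:4]([CH:1]=[CH2:6])[O:3][C:8]#[N:9]>>CCOC(=O)/[CH:4]=[CH:1]\[CH2:6][N:9]=[C:8]=[O:3]`. N9-C6 forms and O3-C4 breaks. That much a chemist reads straight off the drawing, and the rest is bookkeeping. On the left, C4 is a stereocentre carrying a hydrogen, the ethyl ester group, the vinyl group made of C1 and C6, and O3. O3 carries the cyano group, with C8 joined to N9 by a triple bond, so the starting material is a cyanate. On the right, N9 sits on C6, the former methylene end of the vinyl group, and O3 is bound to C8 alone, so the group has become an isocyanate. The ethyl ester group comes through unchanged.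

The atoms that take part run in a chain: C6, C1, C4, O3, C8, N9. The two ends of that chain are the two atoms of the new bond. Walk along it and the other four changes come from the drawing. C8-O3 rises to a double bond. C4-C1 rises to a double bond. N9-C8 drops to a double bond, and C1-C6 drops to a single bond. The carbon-carbon double bond has therefore shifted by one place along the chain, and it now stands beside the ester carbonyl. The stereocentre at C4 is gone: C4 is now a double-bond carbon with one hydrogen, and as drawn the ester group and C6 stand on the same side of C4-C1. At the saddle point the six reacting atoms form a ring, and the ester carbonyl is s-cis to the forming C4-C1 double bond. How high is the pass?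

No structure was relaxed in a solvent: each number there rests on single points at the gas-phase geometries and is set against the gas phase; energies are electronic, at B3LYP-D3(BJ)/def2-SVP, the barrier counted from the minimum at the reactant end of the path; 0.5 kcal/mol or less counts as about the same. The calculation finds a barrier of 12.2 kcal/mol in the gas phase for this step. Each structure as drawn keeps C8 between O3 and N9. With the conductor-like model, acetonitrile raises the barrier by 0.8 kcal/mol; toluene raises it by 0.5 kcal/mol: the second counts as about the same as in the gas phase. With SMD, acetonitrile raises the barrier by 0.3 kcal/mol; toluene lowers it by 0.1 kcal/mol: both count as about the same as in the gas phase. The two continuum models part most for toluene: SMD gives a barrier 0.6 kcal/mol lower than the conductor-like model. Charges are IAO charges. The labelled atoms are C4, which bears the ester group, the vinyl carbons C1 and C6, the oxygen O3, and C8 and N9 of the cyano group: N9-C6 forms, O3-C4 breaks, C8-O3 and C4-C1 rise to double bonds, N9-C8 drops to a double bond and C1-C6 drops to a single bond. Signs aside, the labelled atoms bear about as much charge at the transition state as at the reactant end of the path. Take 100 steps computed alike whose labelled atoms bear about as much charge, signs aside, at the transition state: acetonitrile in the conductor-like model lowers the barrier in 51 of them, leaves it about the same in 33 and raises it in 16; this step is among the 16 with the higher barrier; in SMD acetonitrile leaves this step's barrier about the same.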